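The ring in which the bonds change is the ring of five reacting atoms at the saddle point of `C[N:7]=[N+:3]=[N-:8].C1COC(C[C:4]#[CH:1])O1>>C[n:7]1[n:3][n:8][cH:1][c:4]1CC1OCCO1`. It runs from N7 through N3, N8, C1 and C4 and back to N7.

What can be read off the drawing? N7 carries the methyl group, N3 stands in the middle of the nitrogen chain with the positive formal charge, and N8 is the end of that chain with the negative one. C1 is the alkyne carbon that bears hydrogen. C4 is the other alkyne carbon, and it carries the methylene group that leads to the ring with two oxygens. Two bonds form, N7-C4 and N8-C1. As drawn, from left to right, this step is a 1,3-dipolar cycloaddition of an azide to an alkyne.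

Where was the saddle point found? The saddle point and the minima on both sides were optimised at B3LYP-D3(BJ)/def2-SVP. Every other level here is a single point on those geometries. What does each of them do to the barrier of this step, and how high is the barrier at each?

For the energies from here on, unless the sentence names something else, read every energy as electronic energy at B3LYP-D3(BJ)/def2-SVP in the gas phase and every barrier as measured from the separated molecules.

What does going to M06-2X/6-31G(d) do to the barrier? In the calculation, with B3LYP-D3(BJ)/def2-SVP as the reference, M06-2X/6-31G(d)//B3LYP-D3(BJ)/def2-SVP gives a barrier, counted from the separated molecules, that is 4.3 kcal/mol higher, in electronic energy in the gas phase.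

And going to M06-2X/def2-TZVP, where the basis set is another one? As computed, with B3LYP-D3(BJ)/def2-SVP as the reference, M06-2X/def2-TZVP//B3LYP-D3(BJ)/def2-SVP gives a barrier, counted from the separated molecules, that is 9.8 kcal/mol higher, in electronic energy in the gas phase.

Now a different functional: what does PBE0-D3(BJ)/def2-TZVP do? From this single point, with B3LYP-D3(BJ)/def2-SVP as the reference, PBE0-D3(BJ)/def2-TZVP//B3LYP-D3(BJ)/def2-SVP gives a barrier, counted from the separated molecules, that is 4.6 kcal/mol higher, in electronic energy in the gas phase.

There remains ωB97X-D/6-311+G(d,p). What does it do to the barrier? Here, with B3LYP-D3(BJ)/def2-SVP as the reference, ωB97X-D/6-311+G(d,p)//B3LYP-D3(BJ)/def2-SVP gives a barrier, counted from the separated molecules, that is 6.5 kcal/mol higher, in electronic energy in the gas phase.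

With the shifts told, how high does the saddle point stand at each level? The geometry's own level opens the series with a barrier of 12.0 kcal/mol in electronic energy above the separated molecules at B3LYP-D3(BJ)/def2-SVP in the gas phase. Next comes a barrier of 16.3 kcal/mol in electronic energy above the separated molecules at M06-2X/6-31G(d)//B3LYP-D3(BJ)/def2-SVP in the gas phase. The series continues with a barrier of 21.8 kcal/mol in electronic energy above the separated molecules at M06-2X/def2-TZVP//B3LYP-D3(BJ)/def2-SVP in the gas phase. The calculation then has a barrier of 16.6 kcal/mol in electronic energy above the separated molecules at PBE0-D3(BJ)/def2-TZVP//B3LYP-D3(BJ)/def2-SVP in the gas phase. The series closes with a barrier of 18.5 kcal/mol in electronic energy above the separated molecules at ωB97X-D/6-311+G(d,p)//B3LYP-D3(BJ)/def2-SVP in the gas phase.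

What lies between the two sides of the step, the separate molecules `CN=[N+]=[N-]` and `C#CCC1OCCO1` on the left and `Cn1nncc1CC1OCCO1` on the right? The geometry's own level has a -79.3 kcal/mol reaction energy in electronic energy between the separate, relaxed molecules of the two sides at B3LYP-D3(BJ)/def2-SVP in the gas phase. Next comes a -84.6 kcal/mol reaction energy in electronic energy between the separate, relaxed molecules of the two sides at M06-2X/6-31G(d)//B3LYP-D3(BJ)/def2-SVP in the gas phase. The series continues with a -75.1 kcal/mol reaction energy in electronic energy between the separate, relaxed molecules of the two sides at M06-2X/def2-TZVP//B3LYP-D3(BJ)/def2-SVP in the gas phase. The calculation then has a -80.9 kcal/mol reaction energy in electronic energy between the separate, relaxed molecules of the two sides at PBE0-D3(BJ)/def2-TZVP//B3LYP-D3(BJ)/def2-SVP in the gas phase. The series closes with a -80.0 kcal/mol reaction energy in electronic energy between the separate, relaxed molecules of the two sides at ωB97X-D/6-311+G(d,p)//B3LYP-D3(BJ)/def2-SVP in the gas phase.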